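Which bonds have to be made and broken to get from the left side to the right side of `[CH:3]#[N+:5][NH-:9].COC(=O)O[CH:4]=[CH2:7]>>COC(=O)O[C@@H:4]1[NH:9][N:5]=[CH:3][CH2:7]1`?

Two bonds have to be made, C3-C7 and N9-C4, and two multiple bonds each give up one bond: C3-N5 drops to a double bond, and C7-C4 drops to a single bond. The step drawn here, read from left to right, is a 1,3-dipolar cycloaddition of a nitrile imine to an alkene.

Let us go through the molecules patiently, starting on the left. The nitrile imine `[CH:3]#[N+:5][NH-:9]` is a chain of three heavy atoms. Its end carbon, C3, bears one hydrogen; the central nitrogen, N5, bears the formal positive charge; and the end nitrogen, N9, bears the formal negative charge and one hydrogen. Its partner, the alkene `[CH2:7]=[CH:4]OC(=O)OC`, has two different ends: C7 is a methylene end, while C4 bears one hydrogen and the oxygen of a methyl carbonate group. On the right stands one molecule, `COC(=O)O[C@H:4]1[CH2:7][CH:3]=[N:5][NH:9]1`, with a ring of five atoms in the sequence C4, N9, N5, C3, C7. It carries no formal charges, and C7 is a methylene group in the ring between C3 and C4. In this ring C4 is bonded to both oxygen and nitrogen, and the drawing gives it as a stereocentre of one defined configuration.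

The comparison is of electronic energies in the gas phase; by reaction energy is meant the difference between the separate, relaxed molecules of the two sides; only the level of the energy changes: the geometries are those of B3LYP-D3(BJ)/def2-SVP. The reaction energy of this step is -68.8 kcal/mol at B3LYP-D3(BJ)/def2-SVP, -62.8 kcal/mol at B3LYP-D3(BJ)/def2-TZVP; that is a shift of +6.0 kcal/mol. Among the 323 steps counted for this class, the median shift is +6.8 kcal/mol and eight of ten fall between +5.8 kcal/mol and +9.1 kcal/mol; this step is among those counted and lies inside that span. As to a further step of the class, its reaction energy at B3LYP-D3(BJ)/def2-SVP plus 6.8 kcal/mol stands for the one at B3LYP-D3(BJ)/def2-TZVP, allowing 2.3 kcal/mol, that span's farthest reach from its median; what the margin covers is the shift's spread among the counted steps, not the error of either level. For this step the rule yields -68.8 kcal/mol plus 6.8 kcal/mol, that is -62.0 kcal/mol; the value computed at B3LYP-D3(BJ)/def2-TZVP is -62.8 kcal/mol, 0.8 kcal/mol away, inside the margin. B3LYP-D3(BJ)/def2-TZVP puts this step's reaction energy too high: on the same geometries ωB97M-V/def2-TZVP gives -74.4 kcal/mol.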